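The two partners are `CC(=O)O` and `C/C=C/N`, and the product is `CC(=O)[C@@H](N)[C@H](C)O`; with labels the step reads `C[C:1](=O)[OH:4].C/[CH:3]=[CH:6]/N>>C[C:1](=O)[C@@H:6](N)[C@H:3](C)[OH:4]`. In the acid, C1 carries a methyl group, a doubly bonded oxygen and the hydroxyl oxygen O4. In the second partner, C6 bears the amino group and C3 bears a methyl group, and the two carbons are drawn with a double bond between them. The product shows what has to happen. C1-C6 forms, O4-C3 forms and C1-O4 breaks, while C6-C3 drops to a single bond. The acetyl group ends on the carbon that holds the nitrogen, and the hydroxyl group ends on the carbon that holds the methyl group. The reacting atoms C1, O4, C3 and C6 close a ring of four atoms at the transition state.

From the structures alone, the forecaster reasoned that C3 should be the nucleophilic end of the alkene. It reasoned that C6 should best tolerate positive charge, since the amino lone pair could support it. The forecaster argued that C1 would bond to the wrong end of the alkene for a simple addition. It therefore expected C3 to push onto O4 at the outset, with C1-C6 expected to close only afterwards. The release of C1-O4 was expected to come at the end, so that the path would show a distinct second phase within one saddle. The forecaster judged that such a forced rearrangement should be costly. The forecaster reasoned that the bond changes would be spread out along the path, so that the saddle point should sit midway.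

Two conventions are needed for the walk along the path: the bond orders are of Wiberg's kind, in the IAO basis, and barriers are counted from the complex of the two partners; unless something else is named they are given in electronic energy, in the gas phase, at B3LYP-D3(BJ)/def2-SVP. The place to look at the four-membered ring is the top of the profile, where all three distances can be read side by side: 43% into the stretch of the path in which the bonds change, the electronic energy at B3LYP-D3(BJ)/def2-SVP in the gas phase stands at 62.5 kcal/mol above the complex of the two partners; C1-C6 is 1.85 Å long (bond order 0.54), O4-C3 is 2.00 Å long (0.33), C1-O4 is 1.59 Å long (0.67). The climb to this point is a barrier in electronic energy above the complex of the two partners at B3LYP-D3(BJ)/def2-SVP in the gas phase that comes to 62.5 kcal/mol. On the same geometry, the second method yields a barrier in electronic energy above the complex of the two partners at ωB97M-V/def2-TZVP//B3LYP-D3(BJ)/def2-SVP in the gas phase that comes to 61.7 kcal/mol. On the height, the blind forecast of 52.0 kcal/mol for the barrier in electronic energy above the complex of the two partners at B3LYP-D3(BJ)/def2-SVP in the gas phase was 10.5 kcal/mol too low. The blind forecast that the transition state would be central holds: judged by how far the bond changes have come, the transition state is central.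

What remains to be looked at is the hydroxyl group, which has to leave C1 and settle on C3. For these two bonds of O4 the calculation finds that along the path O4-C3 and C1-O4 change together. Concerning the sequence of the two new bonds, the blind forecast that O4-C3 would change before C1-C6 along the path is one that the numbers lean against: at the transition state they put C1-C6 ahead, though not by enough on every measure for a firm call. As to the number of phases, the forecast that the path would run in two stages does not hold: the path has a single stage. The product end of the stretch shows where the acetyl carbon and the oxygen finally stand: 98% into the stretch of the path in which the bonds change, the electronic energy at B3LYP-D3(BJ)/def2-SVP in the gas phase stands at 20.2 kcal/mol above the complex of the two partners; C1-C6 is 1.57 Å long (bond order 0.91), O4-C3 is 1.46 Å long (0.92), C1-O4 is 2.10 Å long (0.11).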